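I begin with the frontier orbitals. Here are the two molecules: partner A is `C[C:8](C#N)=[N+:4]=[N-:1]`, which bears N1, N4 and C8, and partner B is `CN([C:7]#[N:2])c1ccccc1`, which bears N2 and C7. I take partner A: it has the HOMO of partner A at -6.7 eV at B3LYP-D3(BJ)/def2-SVP and the LUMO of partner A at -2.4 eV at B3LYP-D3(BJ)/def2-SVP. I take partner B: it has the HOMO of partner B at -6.2 eV at B3LYP-D3(BJ)/def2-SVP and the LUMO of partner B at -0.6 eV at B3LYP-D3(BJ)/def2-SVP. Which pairing of filled and empty orbital lies closer? The gap from the HOMO of partner B to the LUMO of partner A at B3LYP-D3(BJ)/def2-SVP, 3.9 eV, is smaller than the gap from the HOMO of partner A to the LUMO of partner B at B3LYP-D3(BJ)/def2-SVP, 6.1 eV.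

Now the step itself, as drawn: `C[C:8](C#N)=[N+:4]=[N-:1].CN(c1ccccc1)[C:7]#[N:2]>>CN(c1ccccc1)[C:7]1=[N:2][N:1]=[N:4][C@:8]1(C)C#N`. As drawn, from left to right, this step is a 1,3-dipolar cycloaddition of a diazo compound to a cyano group.

I read the bonds off the drawing. Two bonds form: C8-C7 and N1-N2. C8-N4 drops to a single bond, and C7-N2 drops to a double bond. C8 carries a methyl group and a cyano group. C7 carries a nitrogen with a methyl group and a phenyl ring. The new ring holds five atoms: C8, C7, N2, N1 and N4.

How long are the new bonds at the saddle point? The optimised structure has C8-C7 at 2.10 Å and N1-N2 at 2.07 Å at the transition state. I check the mode: the saddle point has a single imaginary frequency of 427i cm-1. The new bonds finish with C8-C7 measuring 1.53 Å at the product end of the path and N1-N2 measuring 1.39 Å.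

To judge progress I fix the terms: bond orders are Wiberg bond orders in the IAO basis and charges are IAO charges, at B3LYP-D3(BJ)/def2-SVP. How far has each one come? C8-C7 has made 41% of its change in bond order at the transition state, and N1-N2 has made 33% of its change in bond order. I compare the orders directly. The bond order of C8-C7 at the transition state, 0.39, and that of N1-N2, 0.38, are about the same. Where between reactant and product does this point lie? This is an early transition state. How does the path run from end to end? The path has a single stage.

Now I need the height. Unless something else is named, barriers are counted from the separated molecules and given in free energy (low modes after Grimme, 1 atm), in the gas phase, at ωB97X-D/def2-TZVP//B3LYP-D3(BJ)/def2-SVP. The calculation gives a barrier that comes to 44.0 kcal/mol in free energy (low modes after Grimme, 1 atm) above the separated molecules at ωB97X-D/def2-TZVP//B3LYP-D3(BJ)/def2-SVP in the gas phase.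

What does it cost to bend each partner into shape? I switch to electronic energy here. The electronic distortion energy of partner B at B3LYP-D3(BJ)/def2-SVP in the gas phase, 18.9 kcal/mol, is smaller than that of partner A, 27.8 kcal/mol. The 27.8 kcal/mol of electronic energy to distort partner A, the 18.9 kcal/mol of electronic energy to distort partner B and the electronic interaction energy of -23.5 kcal/mol between them add up to the barrier of 23.2 kcal/mol in electronic energy above the separated molecules at B3LYP-D3(BJ)/def2-SVP in the gas phase.

Where does the step end? The calculation arrives at a 0.4 kcal/mol reaction energy in free energy (low modes after Grimme, 1 atm) between the separate, relaxed molecules of the two sides at ωB97X-D/def2-TZVP//B3LYP-D3(BJ)/def2-SVP in the gas phase.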